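`C=C[N:5]=[N+:4]=[N-:9].C[C:3](C(=O)C(F)(F)F)=[CH2:8]`

Notes to self on this azide step, starting from the groups. N5 carries a vinyl group, N4 is the middle nitrogen of the azide and N9 is its terminal atom. On the other partner C3 bears a methyl group and a trifluoroacetyl group, and C8 is a plain methylene end.

Drawn out: `C=C[N:5]=[N+:4]=[N-:9].C[C:3](C(=O)C(F)(F)F)=[CH2:8]>>C=C[N:5]1[N:4]=[N:9][C@:3](C)(C(=O)C(F)(F)F)[CH2:8]1`.

The step drawn here, read from left to right, is a 1,3-dipolar cycloaddition of an azide to an alkene.

N5-C8 forms and N9-C3 forms, which closes a ring of five atoms. C8-C3 drops to a single bond, and so does N5-N4.

The forecaster reasoned that the trifluoroacetyl group pulls density out of the alkene, so the azide should act as the nucleophilic partner. That pairing should bring the barrier down compared with an unactivated alkene. The forecaster judged C3 to be the less electrophilic end, and mistakenly concluded that the bond from N9 should give an imperfect orbital match; the azide's nucleophilic end is N5, not N9, so this orientation is the matched one. The methyl group should also leave the alkene less electron-poor. A barrier above those of the best-matched azide additions to activated alkenes was expected. For the energy of the whole step, the forecaster reasoned that trading two pi bonds for two new single bonds should pay well. It thought the lost enone conjugation and the ring would take some of that back. A clearly downhill step was still expected.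

For everything below, energies are given in electronic energy at ωB97M-V/def2-TZVP//B3LYP-D3(BJ)/def2-SVP in the gas phase, unless something else is named, and a barrier is counted from the separated molecules. The saddle point sits at a 16.7 kcal/mol barrier in electronic energy above the separated molecules at ωB97M-V/def2-TZVP//B3LYP-D3(BJ)/def2-SVP in the gas phase. On the height itself, the blind forecast of 24.0 kcal/mol for the barrier in electronic energy above the separated molecules at ωB97M-V/def2-TZVP//B3LYP-D3(BJ)/def2-SVP in the gas phase came out 7.3 kcal/mol too high.

Now up the ladder of energy kinds. The next rung is a 17.6 kcal/mol barrier in electronic energy with zero-point energy above the separated molecules at ωB97M-V/def2-TZVP//B3LYP-D3(BJ)/def2-SVP in the gas phase. The enthalpy of activation is the heat content of the saddle point minus that of the starting molecules, at constant pressure. Its rung is a 17.2 kcal/mol barrier in enthalpy above the separated molecules at ωB97M-V/def2-TZVP//B3LYP-D3(BJ)/def2-SVP in the gas phase. Free energy brings a 30.3 kcal/mol barrier in free energy (harmonic, 1 atm) above the separated molecules at ωB97M-V/def2-TZVP//B3LYP-D3(BJ)/def2-SVP in the gas phase. Treating the low modes after Grimme gives a 31.0 kcal/mol barrier in free energy (low modes after Grimme, 1 atm) above the separated molecules at ωB97M-V/def2-TZVP//B3LYP-D3(BJ)/def2-SVP in the gas phase. Changing the standard state gives a 28.4 kcal/mol barrier in free energy (harmonic, 1 M) above the separated molecules at ωB97M-V/def2-TZVP//B3LYP-D3(BJ)/def2-SVP in the gas phase. With both treatments in place, the calculation has a 29.1 kcal/mol barrier in free energy (low modes after Grimme, 1 M) above the separated molecules at ωB97M-V/def2-TZVP//B3LYP-D3(BJ)/def2-SVP in the gas phase.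

Where does the count start? The other zero is the complex of the two partners, the minimum at the reactant end of the path. From there the saddle point stands at a 20.6 kcal/mol barrier in electronic energy above the complex of the two partners at ωB97M-V/def2-TZVP//B3LYP-D3(BJ)/def2-SVP in the gas phase. The same zero yields a 23.7 kcal/mol barrier in free energy (harmonic, 1 atm) above the complex of the two partners at ωB97M-V/def2-TZVP//B3LYP-D3(BJ)/def2-SVP in the gas phase. Counted from the complex of the two partners the barrier in electronic energy at B3LYP-D3(BJ)/def2-SVP in the gas phase is 6.2 kcal/mol higher than counted from the separated molecules. The depth of the complex is no sharp number here: in a double-zeta basis close partners borrow each other's basis functions, and that lowers both the complex and the transition state by a few kcal/mol against the separated molecules.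

Last, where the step leads. The step shows a reaction energy in electronic energy between the separate, relaxed molecules of the two sides at ωB97M-V/def2-TZVP//B3LYP-D3(BJ)/def2-SVP in the gas phase that comes to -28.7 kcal/mol. The blind forecast of -27.0 kcal/mol for the reaction energy in electronic energy between the separate, relaxed molecules of the two sides at ωB97M-V/def2-TZVP//B3LYP-D3(BJ)/def2-SVP in the gas phase came out 1.7 kcal/mol too high, which counts as a hit. The path has a reaction energy in electronic energy between the minima at the two ends of the path at ωB97M-V/def2-TZVP//B3LYP-D3(BJ)/def2-SVP in the gas phase that comes to -21.0 kcal/mol. The geometry method finds a reaction energy in electronic energy between the minima at the two ends of the path at B3LYP-D3(BJ)/def2-SVP in the gas phase that comes to -16.2 kcal/mol.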